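Notes to self on `[H]/N=[C:7](\[NH:1][C:4]#N)[NH:6]C>>C[NH:6][C:4]#N.N=[C:7]=[NH:1]`. Start with what the drawing of `[H]/N=[C:7](\[NH:1][C:4]#N)[NH:6]C` shows. C7 is the central carbon: it carries an imine nitrogen with one hydrogen, plus the two amino nitrogens N1 and N6. N1 bears a hydrogen and the cyano carbon C4. N6 bears a hydrogen and a methyl group. C4 is the carbon of a nitrile, held to the rest of the molecule through N1 alone.

The products are `C[NH:6][C:4]#N` and `N=[C:7]=[NH:1]`. Reading across the arrow, the cyano group changes its nitrogen: N6-C4 forms and N1-C4 breaks. N6 then leaves the central carbon, so N6-C7 breaks. In the drawn structures N1-C7 rises to a double bond, which leaves C7 with two double bonds to nitrogen. The atoms N1, C4, N6 and C7 are the reacting atoms, and at the saddle point they form a ring of four atoms.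

The saddle point and the minima on both sides were optimised at B3LYP-D3(BJ)/def2-SVP; every other level is a single point on those geometries. Questions I want answered: how high is the barrier for this cyano shift with fragmentation? How much does the number move when the level is changed? What does the dispersion term do to it?

Convention for everything below: barriers are counted from the minimum at the reactant end of the path; unless something else is named they are given in electronic energy, in the gas phase, at B3LYP-D3(BJ)/def2-SVP.

Barriers, level by level: with the saddle point and the minima on both sides kept as optimised at B3LYP-D3(BJ)/def2-SVP, the barrier in electronic energy above the minimum at the reactant end of the path in the gas phase comes to 56.3 kcal/mol at B3LYP-D3(BJ)/def2-SVP, 56.9 kcal/mol at B3LYP/def2-SVP, 56.1 kcal/mol at M06-2X/def2-TZVP and 55.2 kcal/mol at ωB97M-V/def2-TZVP.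

Reaction energies next. At the geometry's own level the calculation finds a reaction energy in electronic energy between the minima at the two ends of the path at B3LYP-D3(BJ)/def2-SVP in the gas phase that comes to 11.5 kcal/mol. Leaving out the dispersion term, one gets a reaction energy in electronic energy between the minima at the two ends of the path at B3LYP/def2-SVP//B3LYP-D3(BJ)/def2-SVP in the gas phase that comes to 10.4 kcal/mol. The next level yields a reaction energy in electronic energy between the minima at the two ends of the path at M06-2X/def2-TZVP//B3LYP-D3(BJ)/def2-SVP in the gas phase that comes to 10.5 kcal/mol. The remaining level has a reaction energy in electronic energy between the minima at the two ends of the path at ωB97M-V/def2-TZVP//B3LYP-D3(BJ)/def2-SVP in the gas phase that comes to 10.7 kcal/mol.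

Now the shifts of the barrier against the geometry's own level, same order. On the dispersion term: at B3LYP-D3(BJ)/def2-SVP, in electronic energy, the D3(BJ) dispersion term moves the barrier, counted from the minimum at the reactant end of the path, by 0.6 kcal/mol, which counts as about the same. Going from B3LYP-D3(BJ)/def2-SVP to M06-2X/def2-TZVP//B3LYP-D3(BJ)/def2-SVP, in electronic energy in the gas phase, moves the barrier, counted from the minimum at the reactant end of the path, by 0.2 kcal/mol, which counts as about the same. Going from B3LYP-D3(BJ)/def2-SVP to ωB97M-V/def2-TZVP//B3LYP-D3(BJ)/def2-SVP, in electronic energy in the gas phase, lowers the barrier, counted from the minimum at the reactant end of the path, by 1.1 kcal/mol.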